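The forecaster had the drawn structures, the list of bonds that change, the level and the medium. It had no geometry, no energy and no bond order from the calculation. What the drawings show is quickly told: partner A is `N#CC[N:1]=[N+:9]=[N-:2]`, which bears N1, N2 and N9, and partner B is `[CH:4]#[C:7]C#N`, which bears C4 and C7. In partner A the three nitrogens stand in a row, N1 joined to N9 and N9 joined to N2, and N1 also carries a cyanomethyl group. In partner B the carbons C7 and C4 share a triple bond; C7 carries a cyano group and C4 carries a hydrogen. In the product a five-membered ring has closed. N1-C7 forms and N2-C4 forms, and nothing is broken outright.

From this the forecaster reasoned toward a barrier. It reasoned that the cost would come from bending two linear partners and from how well their frontier orbitals meet. The forecaster thought that the cyano group on the alkyne would make it electron-poor and would polarise it toward C4. It reasoned that C4 would then be the end that wants the terminal nitrogen N2 (a mistake, since the nucleophilic end of an azide is the substituted nitrogen, here N1), and that the drawn pairing should therefore be an easy one. The forecaster argued that the cyanomethyl group on N1 would pull density out of the azide and would keep the barrier from being very low. The complex of the two partners was thought to be only weakly bound. The climb from that complex was expected to lie in the middle of the range for cycloadditions of this kind.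

On geometry, the forecaster expected two unequal forming bonds. It reasoned that N2-C4 should be the shorter one and that N1-C7 should be the longer one. For the look of the saddle point, the forecaster judged that the forming bonds would still be long and that both partners would be only partly bent. The forecaster concluded that the transition state would be central.

Now to the optimised saddle point, starting with the bond at the substituted ends. The calculation finds N1-C7 measuring 2.21 Å at the transition state, against N1-C7 measuring 1.37 Å at the product end of the path. The blind forecast of 2.35 Å for N1-C7 at the transition state was 0.14 Å too long, which counts as a hit. The other new bond joins the free end of the azide to the carbon that bears the hydrogen, and the saddle point has N2-C4 measuring 2.10 Å, with N2-C4 measuring 1.36 Å at the product end of the path. For this contact, the blind forecast of 2.15 Å for N2-C4 at the transition state was 0.05 Å too long, which counts as a hit. The vibration that carries the system over the top is a single imaginary frequency of 445i cm-1.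

The energy comes next, and it needs a convention: the level is ωB97M-V/def2-TZVP//B3LYP-D3(BJ)/def2-SVP in the gas phase and the energies are given in electronic energy with zero-point energy, unless something else is named; a barrier is counted from the complex of the two partners. A useful split for a chemist is what it costs to bend each partner into shape and what the two get back from touching. In that split, the 18.7 kcal/mol of electronic energy to distort partner A, the 8.0 kcal/mol of electronic energy to distort partner B and the electronic interaction energy of -14.9 kcal/mol between them add up to the barrier of 11.8 kcal/mol in electronic energy above the separated molecules at B3LYP-D3(BJ)/def2-SVP in the gas phase. Between the partners, the electronic distortion energy of partner B at B3LYP-D3(BJ)/def2-SVP in the gas phase, 8.0 kcal/mol, is smaller than that of partner A, 18.7 kcal/mol. On the orbital side, the gap from the HOMO of partner B to the LUMO of partner A at B3LYP-D3(BJ)/def2-SVP, 7.1 eV, is larger than the gap from the HOMO of partner A to the LUMO of partner B at B3LYP-D3(BJ)/def2-SVP, 6.2 eV. The product ring lies at a -63.3 kcal/mol reaction energy in electronic energy with zero-point energy between the minima at the two ends of the path at ωB97M-V/def2-TZVP//B3LYP-D3(BJ)/def2-SVP in the gas phase. The climb itself comes out as a 21.6 kcal/mol barrier in electronic energy with zero-point energy above the complex of the two partners at ωB97M-V/def2-TZVP//B3LYP-D3(BJ)/def2-SVP in the gas phase. Set against that figure, the blind forecast of 18.0 kcal/mol for the barrier in electronic energy with zero-point energy above the complex of the two partners at ωB97M-V/def2-TZVP//B3LYP-D3(BJ)/def2-SVP in the gas phase was 3.6 kcal/mol too low.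

What remains is how much bonding has been made at the top. A word on the measures used: charges are IAO charges and bond orders are Wiberg bond orders in the IAO basis, at B3LYP-D3(BJ)/def2-SVP. The saddle point shows N1-C7 with a bond order of 0.25 at the transition state and N2-C4 with a bond order of 0.34. The old multiple bonds are there as N9-N2 with a bond order of 2.13 and C7-C4 with a bond order of 2.41. In terms of progress, N1-C7 stands at 20% of its change in bond order, and N2-C4 stands at 25% of its change in bond order. For the pair, the two forming bonds have made 22% of their change in bond order on average. As to where on the path that places the saddle point, the blind forecast that the transition state would be central does not hold: this is an early transition state.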